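`Br/[CH:6]=[CH:2]/[CH:9]=[CH2:5].FC[CH:4]=[O:7]`

Bromine sits on C6, one end of the diene `[CH2:5]=[CH:9]/[CH:2]=[CH:6]/Br`, and C5 at the other end is a methylene end. C4, the carbonyl carbon of `[O:7]=[CH:4]CF`, carries a fluoromethyl group, and O7 is the carbonyl oxygen. The step as drawn is `Br/[CH:6]=[CH:2]/[CH:9]=[CH2:5].FC[CH:4]=[O:7]>>FC[C@@H:4]1[C@H:6](Br)[CH:2]=[CH:9][CH2:5][O:7]1`. As drawn, from left to right, this step is a hetero-Diels-Alder reaction of a diene with a heterodienophile. C6-C4 and C5-O7 are the two new bonds. In the same step C4-O7 drops to a single bond, C2-C9 rises to a double bond, and C6-C2 and C9-C5 each drop to a single bond. The product carries a six-membered ring with one oxygen in it.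

From these structures the forecaster reasoned that bromine on C6 would add little to the donor ability of the diene. It thought the size of the bromine at a forming bond would cost some energy. It reasoned that the fluoromethyl group would make C4 more electrophilic and help the addition a little. It judged that an uncatalysed addition of a simple aldehyde to an unactivated diene should still be a hard step. The forecaster reasoned that swapping one carbon-oxygen pi bond and one carbon-carbon pi bond for two sigma bonds and a ring should release energy, and that the strong carbon-oxygen pi bond should keep the gain below that of an all-carbon case.

The calculation finds an endo transition state, with the reacting atoms in a ring of six atoms. Here the level is ωB97M-V/def2-TZVP//B3LYP-D3(BJ)/def2-SVP in the gas phase, energies are told in electronic energy and a barrier is measured from the separated molecules, save where something else is named. The step faces a barrier of 24.5 kcal/mol above the separated molecules, in electronic energy at ωB97M-V/def2-TZVP//B3LYP-D3(BJ)/def2-SVP in the gas phase. The blind forecast of 26.0 kcal/mol for the barrier in electronic energy above the separated molecules at ωB97M-V/def2-TZVP//B3LYP-D3(BJ)/def2-SVP in the gas phase proved 1.5 kcal/mol too high, which counts as a hit.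

Zero-point energy is the vibrational energy a molecule keeps even at absolute zero. With that term in, the climb comes to a barrier of 27.1 kcal/mol above the separated molecules, in electronic energy with zero-point energy at ωB97M-V/def2-TZVP//B3LYP-D3(BJ)/def2-SVP in the gas phase. Enthalpy comes next, with a barrier of 25.9 kcal/mol above the separated molecules, in enthalpy at ωB97M-V/def2-TZVP//B3LYP-D3(BJ)/def2-SVP in the gas phase. Free energy then brings a barrier of 40.8 kcal/mol above the separated molecules, in free energy (harmonic, 1 atm) at ωB97M-V/def2-TZVP//B3LYP-D3(BJ)/def2-SVP in the gas phase. Changing the standard state brings a barrier of 38.9 kcal/mol above the separated molecules, in free energy (harmonic, 1 M) at ωB97M-V/def2-TZVP//B3LYP-D3(BJ)/def2-SVP in the gas phase. Low modes after Grimme give a barrier of 41.0 kcal/mol above the separated molecules, in free energy (low modes after Grimme, 1 atm) at ωB97M-V/def2-TZVP//B3LYP-D3(BJ)/def2-SVP in the gas phase. That treatment at the other standard state gives a barrier of 39.1 kcal/mol above the separated molecules, in free energy (low modes after Grimme, 1 M) at ωB97M-V/def2-TZVP//B3LYP-D3(BJ)/def2-SVP in the gas phase.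

So far every count has started from the separated molecules. The two partners also form a complex at the reactant end of the path, and this minimum gives a barrier of 26.8 kcal/mol above the complex of the two partners, in electronic energy at ωB97M-V/def2-TZVP//B3LYP-D3(BJ)/def2-SVP in the gas phase. From that same minimum, free energy brings a barrier of 32.3 kcal/mol above the complex of the two partners, in free energy (harmonic, 1 M) at ωB97M-V/def2-TZVP//B3LYP-D3(BJ)/def2-SVP in the gas phase.

Now to where the step leads. The step has a -30.7 kcal/mol reaction energy between the separate, relaxed molecules of the two sides, in electronic energy at ωB97M-V/def2-TZVP//B3LYP-D3(BJ)/def2-SVP in the gas phase. The blind forecast of -18.0 kcal/mol for the reaction energy in electronic energy between the separate, relaxed molecules of the two sides at ωB97M-V/def2-TZVP//B3LYP-D3(BJ)/def2-SVP in the gas phase proved 12.7 kcal/mol too high. The path has a -24.0 kcal/mol reaction energy between the minima at the two ends of the path, in electronic energy at ωB97M-V/def2-TZVP//B3LYP-D3(BJ)/def2-SVP in the gas phase. The same path shows a -22.2 kcal/mol reaction energy between the minima at the two ends of the path, in electronic energy at B3LYP-D3(BJ)/def2-SVP in the gas phase.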